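Let us start with what the forecaster could see: two structures, the bonds that change, the level, the medium and the question asked. It could see no number from the calculation. Here is the drawing we put on the board: `N#C[c:3]1[cH:6][cH:5]o[cH:7]1.COC(=O)[C:2](SC)=[CH2:8]>>COC(=O)[C@@:2]1(SC)[C@H:7]2O[C@H:5]([CH:6]=[C:3]2C#N)[CH2:8]1`.

As drawn, from left to right, this step is a Diels-Alder reaction. Partner A is `N#C[c:3]1[cH:6][cH:5]o[cH:7]1`, which bears C3, C5, C6 and C7, and partner B is `[CH2:8]=[C:2](SC)C(=O)OC`, which bears C2 and C8.

Read the labels with us. In partner A, C5 and C7 are the two ring carbons bonded to the oxygen, C3 carries the cyano group and is bonded to C7, and C6 joins C3 to C5. In partner B, C8 is the methylene end, and C2 carries the ester group and the methylthio group. C5-C8 and C7-C2 form, so a new ring of six carbons closes, with the oxygen as a bridge. C8-C2 drops to a single bond, as do C5-C6 and C3-C7, and C6-C3 rises to a double bond.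

Now we follow the forecaster from those structures. The forecaster reasoned that partner A would be a reluctant diene, since its ring would have to surrender its stabilization. It reasoned that the cyano group on C3 would further dampen that ring. The forecaster expected a high barrier in free energy, and it argued that bringing two molecules together would add an entropic cost. The forecaster reasoned that C8 should be the electron-poor end of partner B and that it should engage C5. The forecaster argued that a bond to C2 would be costly, since that carbon carries both a sulfur substituent and an ester. The forecaster expected C5-C8 to be short at the transition state, and it expected C7-C2 to stay long. The forecaster judged that the step would be weakly exergonic, and it expected a central transition state.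

Now the calculation takes over. Unless the sentence names something else, read every energy as free energy (low modes after Grimme, 1 atm) at ωB97M-V/def2-TZVP on geometries from B3LYP-D3(BJ)/def2-SVP in the gas phase and every barrier as measured from the separated molecules. The saddle point on this path carries a single imaginary frequency of 347i cm-1. For the electronic energy of this saddle point, the 18.8 kcal/mol of electronic energy to distort partner A, the 14.4 kcal/mol of electronic energy to distort partner B and the electronic interaction energy of -20.2 kcal/mol between them add up to the barrier of 13.0 kcal/mol in electronic energy above the separated molecules at B3LYP-D3(BJ)/def2-SVP in the gas phase. In free energy, the step faces a barrier of 35.4 kcal/mol in free energy (low modes after Grimme, 1 atm) above the separated molecules at ωB97M-V/def2-TZVP//B3LYP-D3(BJ)/def2-SVP in the gas phase. The blind forecast of 33.0 kcal/mol for the barrier in free energy (low modes after Grimme, 1 atm) above the separated molecules at ωB97M-V/def2-TZVP//B3LYP-D3(BJ)/def2-SVP in the gas phase proved 2.4 kcal/mol too low.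

Next we ask which pair of frontier orbitals stands closest. The gap from the HOMO of partner B to the LUMO of partner A at B3LYP-D3(BJ)/def2-SVP, 5.0 eV, is smaller than the gap from the HOMO of partner A to the LUMO of partner B at B3LYP-D3(BJ)/def2-SVP, 5.7 eV. Before we follow any charge or any bond, we fix our terms: the charges are IAO charges and the bond orders are of Wiberg's kind, in the IAO basis, at B3LYP-D3(BJ)/def2-SVP. On that footing, partner A has given up 0.08 e of charge at the transition state, and partner B has taken up 0.08 e of charge at the transition state.

Let us write the distances beside the two new bonds on the board. The optimised structure has a C5-C8 distance of 1.83 Å at the transition state. The forecast of 2.08 Å for C5-C8 proved 0.25 Å too long. The second new bond has a C7-C2 distance of 2.67 Å. The forecast of 2.62 Å for C7-C2 proved 0.05 Å too short, which counts as a hit. For scale, the path ends with a C5-C8 distance of 1.56 Å at the product end of the path and a C7-C2 distance of 1.57 Å.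

What do the bond orders add to those distances? The bond order of C5-C8 at the transition state, 0.61, is larger than that of C7-C2, 0.19. The alkene of partner B shows a C8-C2 bond order of 1.31 at the transition state. Around the ring of partner A we write a C6-C3 bond order of 1.42, a C5-C6 bond order of 1.22 and a C3-C7 bond order of 1.32. How far have the new bonds come? C5-C8 stands at 63% of its change in bond order, and C7-C2 stands at 21% of its change in bond order. C5-C8 makes up 79% of the stretching of the two forming bonds in the imaginary mode. On average the two forming bonds stand at 42% of their change in bond order at the transition state, with a synchronicity of 0.49 at the transition state. The blind forecast that the transition state would be central holds: the saddle point is central.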